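`c1ccc(O/[CH:3]=[CH:1]/[CH2:5][O:8][CH:6]=[CH2:9])cc1`

Notes on this one, for later. Reading along the drawn reactant: a phenoxy group sits on C3, C3 is double-bonded to C1, C1 is joined to the methylene carbon C5, and C5 carries the ether oxygen O8, whose other neighbour is the vinyl group made of C6 and C9. The reaction as drawn: `c1ccc(O/[CH:3]=[CH:1]/[CH2:5][O:8][CH:6]=[CH2:9])cc1>>c1ccc(O[C@H:3]([CH2:9][CH:6]=[O:8])[CH:1]=[CH2:5])cc1`. The step drawn here, read from left to right, is a Claisen-type [3,3]-sigmatropic rearrangement of an allyl vinyl or allyl aryl ether, sulfide or amine.

The reacting atoms make a chain of six, in the sequence C3, C1, C5, O8, C6, C9. The double bond C1-C3 is drawn trans, with the phenoxy oxygen on C3 and C5 on C1 across it. C3 bears one hydrogen beside that oxygen, C1 bears one hydrogen, C5 bears two, C6 bears one, and C9 is a terminal methylene with two hydrogens. The phenoxy group is the one substituent on the chain, and its benzene ring stays outside the reacting atoms, attached through the phenoxy oxygen.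

One bond forms: C9-C3, which joins the two ends of the chain. One bond breaks: O8-C5. C6-O8 rises to a double bond and C5-C1 rises to a double bond, while C9-C6 drops to a single bond and C1-C3 drops to a single bond. At the saddle point the six reacting atoms form a ring of six atoms, a chair.

The product `[CH2:5]=[CH:1][C@@H:3]([CH2:9][CH:6]=[O:8])Oc1ccccc1` is an aldehyde, with its new carbonyl group at C6 and O8 and a new terminal vinyl group at C1 and C5. C3 now bears hydrogen, the phenoxy oxygen, C1 and C9, and is drawn as a stereocentre.

On geometries from B3LYP-D3(BJ)/def2-SVP throughout: electronic energies in the gas phase, with barriers from the reactant at its lowest located minimum. 33.6 kcal/mol at M06-2X/def2-TZVP, 32.3 kcal/mol at ωB97M-V/def2-TZVP: this step's barrier moves by -1.3 kcal/mol between the two. Its class, 2,091 steps computed alike, has a median of -1.1 kcal/mol for that change, with eight of ten from -1.6 kcal/mol to -0.2 kcal/mol: this step lies inside that span. In eight of ten or more of these steps the class's median, added to the barrier at M06-2X/def2-TZVP, gave the barrier at ωB97M-V/def2-TZVP to within 0.9 kcal/mol: on a next step of the class computed alike allow for that much. This step's own sum, 32.5 kcal/mol, misses its barrier at ωB97M-V/def2-TZVP by 0.2 kcal/mol: within the allowance.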